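`C[C:4](=O)[CH2:7]C=[C:8]=[C:5](C)C`

Notes to self on this rearrangement. The ring to keep in view has four atoms: C4, C7, C8 and C5 are the reacting atoms, and at the saddle point they close into a ring of four.

The reactant is `C[C:4](=O)[CH2:7]C=[C:8]=[C:5](C)C`. The acetyl carbon C4 is bonded to the methylene carbon C7. C7 is bonded to one end carbon of the allene; C8 is the central allene carbon, and C5 is the other end, bearing two methyl groups. The product is `C[C:4](=O)[C:5](C)(C)[C:8]1=C[CH2:7]1`. Reading one against the other: C7-C4 breaks, and C4-C5 forms, so the acetyl group leaves the methylene carbon and lands on the dimethyl-bearing carbon. C7-C8 forms as well, and that closes a three-membered carbocycle in the product, made of C7, C8 and the unlabelled carbon between them. C5-C8 drops to a single bond. The other allene double bond stays and ends up inside the small ring. Count for later: two bonds form, one breaks, all in the same step.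

The saddle point and the minima on both sides of it were optimised at B3LYP-D3(BJ)/def2-SVP in the gas phase. The two other levels are single points on those structures.

Questions I want answered. How high is the climb for this acetyl shift with ring closure? What does each of the three levels give for it? How does the product minimum stand against the reactant minimum? By how much does each other level differ from the geometry's own?

Convention for these notes: energies are given in electronic energy at B3LYP-D3(BJ)/def2-SVP in the gas phase, unless something else is named, and a barrier is counted from the minimum at the reactant end of the path.

Barriers, one level after another: the barrier in electronic energy above the minimum at the reactant end of the path in the gas phase, always with the saddle point and the minima on both sides as optimised at B3LYP-D3(BJ)/def2-SVP, comes to 78.3 kcal/mol at B3LYP-D3(BJ)/def2-SVP, 78.7 kcal/mol at M06-2X/def2-TZVP and 80.0 kcal/mol at ωB97M-V/def2-TZVP.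

Next the two ends of the path. The geometry's own level yields a reaction energy in electronic energy between the minima at the two ends of the path at B3LYP-D3(BJ)/def2-SVP in the gas phase that comes to 21.6 kcal/mol. The first single point has a reaction energy in electronic energy between the minima at the two ends of the path at M06-2X/def2-TZVP//B3LYP-D3(BJ)/def2-SVP in the gas phase that comes to 18.0 kcal/mol. From the second single point comes a reaction energy in electronic energy between the minima at the two ends of the path at ωB97M-V/def2-TZVP//B3LYP-D3(BJ)/def2-SVP in the gas phase that comes to 19.9 kcal/mol.

Now the shifts of the barrier, same order of levels. For the first, going from B3LYP-D3(BJ)/def2-SVP to M06-2X/def2-TZVP//B3LYP-D3(BJ)/def2-SVP, in electronic energy in the gas phase, moves the barrier, counted from the minimum at the reactant end of the path, by 0.4 kcal/mol, which counts as about the same. For the second, going from B3LYP-D3(BJ)/def2-SVP to ωB97M-V/def2-TZVP//B3LYP-D3(BJ)/def2-SVP, in electronic energy in the gas phase, raises the barrier, counted from the minimum at the reactant end of the path, by 1.7 kcal/mol.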